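`CC[N-:7]/[N+:2](C)=[N:4]/C.FC[C:5]#[CH:6]`

Five atoms make up the ring in which the bonds change in this case: N7, N2, N4, C5 and C6. Drawn with its labels, the reaction is `CC[N-:7]/[N+:2](C)=[N:4]/C.FC[C:5]#[CH:6]>>CC[N:7]1[N:2](C)[N:4](C)[C:5](CF)=[CH:6]1`. As drawn, from left to right, this step is a 1,3-dipolar cycloaddition of an azimine to an alkyne.

The structures can be read atom by atom. The azimine is a chain of three nitrogens. N7 stands at one end, carrying an ethyl group and the formal negative charge. N2 is the middle atom, carrying a methyl group and the formal positive charge. N4 stands at the other end, carrying the second methyl group, and is drawn double-bonded to N2. The alkyne `[CH:6]#[C:5]CF` has a fluoromethyl group on C5 and a hydrogen on C6.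

Two bonds form, N4-C5 and N7-C6, each joining one end of the chain to one alkyne carbon, so the chain and the alkyne close into a ring. N2 takes no new bond. N4-N2 drops to a single bond. C5-C6 is drawn triple in the alkyne and double in the ring. In the product as drawn, `CC[N:7]1[CH:6]=[C:5](CF)[N:4](C)[N:2]1C`, all three nitrogens are ring atoms and each keeps its own alkyl group. The fluoromethyl group stands on C5, beside N4, and the ring hydrogen stands on C6, beside N7. This drawing carries no formal charge.

Three matters remain open in this account: where the transition state stands on the path, how high it lies, and how far the bond changes have come there. What follows is electronic energy at B3LYP-D3(BJ)/def2-SVP in the gas phase wherever nothing else is named, with each barrier counted from the complex of the two partners. For the bonds, the bond orders are of Wiberg's kind, in the IAO basis.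

Where on the path does the transition state lie? The transition state lies at 43% of the stretch of the path in which the bonds change. The pairs to look at there are N4 with C5 and N7 with C6: at 43% of the stretch of the path in which the bonds change the electronic energy at B3LYP-D3(BJ)/def2-SVP in the gas phase is 17.1 kcal/mol above the complex of the two partners, with N4-C5 at 2.21 Å (bond order 0.32), N7-C6 at 2.08 Å (0.38).

How high is the climb to this saddle point? The climb comes out as a barrier of 17.1 kcal/mol in electronic energy above the complex of the two partners at B3LYP-D3(BJ)/def2-SVP in the gas phase, beside a barrier of 19.8 kcal/mol in electronic energy above the complex of the two partners at ωB97M-V/def2-TZVP//B3LYP-D3(BJ)/def2-SVP in the gas phase.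

How far have the bond changes come at the transition state? Judged by how far the bond changes have come at the transition state, 33% on average (under 40% early, over 60% late), the transition state is early; the per cent of the stretch says where it lies on the way, which is another measure. Along the path the bonds change in one stage.

Then N4-C5 and N7-C6 are the bonds to look at again: at 96% of the stretch of the path in which the bonds change the electronic energy at B3LYP-D3(BJ)/def2-SVP in the gas phase is 25.8 kcal/mol below the complex of the two partners, with N4-C5 at 1.57 Å (bond order 0.97), N7-C6 at 1.50 Å (0.98).

Here, the point at 96% of that stretch is not the path's end: its energy stands 18.3 kcal/mol above the minimum at the product end of the path. The calculation gives a -44.1 kcal/mol reaction energy in electronic energy between the minima at the two ends of the path at B3LYP-D3(BJ)/def2-SVP in the gas phase.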